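I start with the ring of five reacting atoms, the ring in which the bonds change. Three of those atoms come from `CC(C)/[CH:6]=[N+:8](/C)[CH2-:5]`: C6, N8 and C5. Two come from `FC(F)[C:3]#[CH:2]`: C2 and C3.

I read the three-atom piece of the ring carefully. C6 carries the isopropyl group and a double bond to N8. N8 carries a methyl group and a formal positive charge. C5 is a methylene end with a formal negative charge. Now the other molecule. C3 carries the difluoromethyl group, C2 carries a hydrogen, and a triple bond joins them.

So each molecule offers two ends, and there are two ways of pairing them. I write both out.

One way is the substituted carbon at substituted carbon path: `CC(C)/[CH:6]=[N+:8](/C)[CH2-:5].FC(F)[C:3]#[CH:2]>>CC(C)[C@H:6]1[N:8](C)[CH2:5][CH:2]=[C:3]1C(F)F`. Here C6-C3 forms and C5-C2 forms. C6 and C3 are the two carbons that carry a group, so the isopropyl and difluoromethyl groups land on neighbouring ring atoms in `CC(C)[C@@H]1C(C(F)F)=CCN1C`.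

The other way is the substituted carbon at unsubstituted carbon path: `CC(C)/[CH:6]=[N+:8](/C)[CH2-:5].FC(F)[C:3]#[CH:2]>>CC(C)[C@H:6]1[N:8](C)[CH2:5][C:3](C(F)F)=[CH:2]1`. Here C6-C2 forms and C5-C3 forms. Now the difluoromethyl group stands on C3, next to the methylene carbon C5, in `CC(C)[C@@H]1C=C(C(F)F)CN1C`.

Two bonds form on each path, and each product is a five-membered ring holding one nitrogen. On both paths C6-N8 drops to a single bond, and the triple bond between C2 and C3 becomes a double bond.

What is open? How far have the new bonds come at each transition state? Does one of the pair run ahead of the other? How high is each barrier? Can I separate the two paths at all?

I need a measure for the bonds. Bond orders are Wiberg bond orders in the IAO basis, at B3LYP-D3(BJ)/def2-SVP.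

I take the substituted carbon at substituted carbon path to its transition state and look at the two new bonds. C6-C3 at the transition state of the substituted carbon at substituted carbon path, 2.62 Å, is longer than C5-C2, 2.52 Å. How far have they come? C6-C3 stands at 13% of its change in bond order at the transition state of the substituted carbon at substituted carbon path, and C5-C2 stands at 16% of its change in bond order.

Now I do the same for the substituted carbon at unsubstituted carbon path. C6-C2 at the transition state of the substituted carbon at unsubstituted carbon path, 2.58 Å, and C5-C3, 2.60 Å, are about the same. In bond order, C6-C2 stands at 14% of its change in bond order at the transition state of the substituted carbon at unsubstituted carbon path, and C5-C3 stands at 13% of its change in bond order.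

Next I need the heights. Unless something else is named, an energy here is an electronic energy at ωB97M-V/def2-TZVP on geometries from B3LYP-D3(BJ)/def2-SVP in the gas phase and a barrier is counted from the separated molecules. Each path has its barrier, and I set the two side by side: the barrier in electronic energy above the separated molecules at ωB97M-V/def2-TZVP//B3LYP-D3(BJ)/def2-SVP in the gas phase on the substituted carbon at unsubstituted carbon path, -4.8 kcal/mol, and that on the substituted carbon at substituted carbon path, -4.2 kcal/mol, are about the same. How far apart are they? The barrier in electronic energy above the separated molecules at ωB97M-V/def2-TZVP//B3LYP-D3(BJ)/def2-SVP in the gas phase of the substituted carbon at substituted carbon path and that of the substituted carbon at unsubstituted carbon path lie 0.6 kcal/mol apart, which counts as about the same. On the fork itself, the substituted carbon at unsubstituted carbon path and the substituted carbon at substituted carbon path lie too close to name a winner.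

I go back to the transition states, one question at a time. Which new bond has come further on each path? C5-C2 and C6-C3 are about equally far along at the transition state of the substituted carbon at substituted carbon path. At the transition state of the substituted carbon at unsubstituted carbon path, C6-C2 and C5-C3 are about equally far along.

Where do the two saddle points stand between the starting molecules and the rings? The transition state is early in both paths.

And the two rings themselves? The reaction energy in electronic energy between the separate, relaxed molecules of the two sides at ωB97M-V/def2-TZVP//B3LYP-D3(BJ)/def2-SVP in the gas phase on the substituted carbon at unsubstituted carbon path, -93.6 kcal/mol, and that on the substituted carbon at substituted carbon path, -92.8 kcal/mol, are about the same.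

I turn to the barriers once more: the barrier in electronic energy above the separated molecules at B3LYP-D3(BJ)/def2-SVP in the gas phase on the substituted carbon at unsubstituted carbon path, -7.6 kcal/mol, and that on the substituted carbon at substituted carbon path, -7.8 kcal/mol, are about the same.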